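Start at the reactant end of the path, where the two partners share no bond and every atom still has the bonding drawn on the left of the arrow. The reaction as drawn is `CC(=O)[C:5]#[N+:4][N-:6]C.N#C/[CH:8]=[CH:7]/C#N>>CC(=O)[C:5]1=[N:4][N:6](C)[C@@H:7](C#N)[C@@H:8]1C#N`. The step drawn here, read from left to right, is a 1,3-dipolar cycloaddition of a nitrile imine to an alkene.

Take the left side one molecule at a time, the way I would look over two bottles on a shelf. The nitrile imine `CC(=O)[C:5]#[N+:4][N-:6]C` brings a chain of three reacting atoms: C5, N4 and N6. As drawn, C5 is triple-bonded to N4, N4 carries the formal plus charge and N6 carries the formal minus charge. C5 has no hydrogen, and its other neighbour is the carbonyl carbon of an acetyl group. N6 bears a methyl group. N4 bears no group at all: its neighbours are C5 and N6.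

The partner is the alkene `N#C/[CH:8]=[CH:7]/C#N`, with C8-C7 as its double bond. C7 and C8 each bear one hydrogen and one cyano group, and the two cyano groups are drawn trans across the double bond.

Now compare the two sides of the arrow and list the work to be done. Two bonds form: C5-C8 joins the end of the chain that bears the acetyl group to one alkene carbon, and N6-C7 joins the end that bears the methyl group to the other. C8-C7 drops to a single bond. C5-N4 is drawn triple on the left and double on the right. N6-N4 is drawn as a single bond on both sides, and the two formal charges are gone from the right side. No bond breaks.

The product `CC(=O)[C:5]1=[N:4][N:6](C)[C@@H:7](C#N)[C@@H:8]1C#N` is a closed ring that runs C5, N4, N6, C7, C8 and back to C5. The acetyl group stays on C5, the methyl group stays on N6, and each cyano group stays on its own carbon. C7 and C8 are drawn as stereocentres, each with its hydrogen and its cyano group.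

At the saddle point, the reacting atoms C5, N4, N6, C7 and C8 form a ring of five atoms.

A bond's progress is the share made of its change in Wiberg bond order from end to end of the path; the energies, electronic, in the gas phase, at B3LYP-D3(BJ)/def2-SVP, count from the complex of the two partners. 9.6 kcal/mol is the barrier, -44.1 kcal/mol the reaction energy. The saddle point in numbers: C5-C8 2.30 Å (bond order 0.25) and N6-C7 2.33 Å (bond order 0.23). There the two forming bonds have come 23% of their way on the mean; in its class, 273 steps computed alike, the median is 23% and eight of ten lie between 19% and 26%: this step lies inside that span. These steps split at their median reaction energy, -56.0 kcal/mol: the more downhill half has its saddle points at a median of 22%, the other half at 25%: in this class the bonds have come less far at the saddle points of the more downhill steps; this step is of the less downhill half. Three classes computed alike, in the order of their median reaction energies, each with that median and with the median of how far the bonds have come at its saddle points: this step's own class, 273 steps: -56.0 kcal/mol, 23%; 43 steps of the kind a retro-Diels-Alder loss of an alkene from a bicyclooctadiene to an arene: -10.3 kcal/mol, 50%; 71 steps of the kind a 1,3-dipolar cycloaddition of nitrous oxide to an alkene: +0.9 kcal/mol, 42%. For steps of this kind the more reliable ωB97M-V/def2-TZVP puts the reaction energy about 7 kcal/mol lower than B3LYP-D3(BJ)/def2-SVP does, which would make it about -51 kcal/mol for this step. At ωB97M-V/def2-TZVP the median reaction energy for this step's class would be about -63 kcal/mol in place of -56.0 kcal/mol. At ωB97M-V/def2-TZVP the median reaction energy for the 1,3-dipolar cycloaddition of nitrous oxide to an alkene would be about -5 kcal/mol in place of +0.9 kcal/mol, so over half of the steps counted for it are downhill, not uphill.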